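`CC(C)C[C@H:5]1[CH:3]=[CH:6][CH:7]=[CH:1]1`

Let us begin with the bonds. H5-C5 breaks and H5-C1 forms: the hydrogen leaves the ring carbon that carries the isobutyl group and lands on the neighbouring ring carbon. We write the reactant as `CC(C)C[C@H:5]1[CH:3]=[CH:6][CH:7]=[CH:1]1` and the product as `CC(C)C[C:5]1=[CH:3][CH:6]=[CH:7][CH2:1]1`. C5 and C1 are directly joined in the five-membered ring, so the hydrogen travels between adjacent atoms. The double bonds have to be redrawn along with it. C5-C3 rises to a double bond, and C3-C6 drops to a single bond. C6-C7 rises to a double bond, and C7-C1 drops to a single bond. In the product the isobutyl group stands on a doubly bonded carbon, and C1 is now the saturated ring atom with two hydrogens.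

The saddle point and the minima on both sides are optimised at B3LYP-D3(BJ)/def2-SVP; each other level we bring in is a single point on those geometries. What we want to know at the board is this: how high is the barrier for the hydrogen shift, and how does the number differ when another level evaluates the same structures?

A word on conventions before any energy: energies are given in electronic energy at B3LYP-D3(BJ)/def2-SVP in the gas phase, unless something else is named, and a barrier is counted from the reactant at its lowest located minimum.

For the climb to the saddle point the calculation finds a 23.2 kcal/mol barrier in electronic energy above the reactant at its lowest located minimum at B3LYP-D3(BJ)/def2-SVP in the gas phase. We then take the other levels one by one. Next on the board is a 22.7 kcal/mol barrier in electronic energy above the reactant at its lowest located minimum at M06-2X/6-311+G(d,p)//B3LYP-D3(BJ)/def2-SVP in the gas phase. Below it we write a 21.4 kcal/mol barrier in electronic energy above the reactant at its lowest located minimum at PBE0-D3(BJ)/def2-TZVP//B3LYP-D3(BJ)/def2-SVP in the gas phase. The fourth entry is a 23.6 kcal/mol barrier in electronic energy above the reactant at its lowest located minimum at ωB97M-V/def2-TZVP//B3LYP-D3(BJ)/def2-SVP in the gas phase. The list closes with a 22.6 kcal/mol barrier in electronic energy above the reactant at its lowest located minimum at ωB97X-D/def2-SVP//B3LYP-D3(BJ)/def2-SVP in the gas phase.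

Now the reaction energies. At the geometry's own level the computed value is a reaction energy of -4.3 kcal/mol in electronic energy between the separate, relaxed molecules of the two sides at B3LYP-D3(BJ)/def2-SVP in the gas phase. Beside it we put a reaction energy of -3.4 kcal/mol in electronic energy between the separate, relaxed molecules of the two sides at M06-2X/6-311+G(d,p)//B3LYP-D3(BJ)/def2-SVP in the gas phase, and then a reaction energy of -4.2 kcal/mol in electronic energy between the separate, relaxed molecules of the two sides at PBE0-D3(BJ)/def2-TZVP//B3LYP-D3(BJ)/def2-SVP in the gas phase. The remaining two entries are a reaction energy of -3.5 kcal/mol in electronic energy between the separate, relaxed molecules of the two sides at ωB97M-V/def2-TZVP//B3LYP-D3(BJ)/def2-SVP in the gas phase and a reaction energy of -4.1 kcal/mol in electronic energy between the separate, relaxed molecules of the two sides at ωB97X-D/def2-SVP//B3LYP-D3(BJ)/def2-SVP in the gas phase.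

Finally the shifts of the barrier, in the same order of levels. Set against B3LYP-D3(BJ)/def2-SVP, M06-2X/6-311+G(d,p)//B3LYP-D3(BJ)/def2-SVP moves the barrier, counted from the reactant at its lowest located minimum, by 0.5 kcal/mol, which counts as about the same, both in electronic energy in the gas phase. Set against B3LYP-D3(BJ)/def2-SVP, PBE0-D3(BJ)/def2-TZVP//B3LYP-D3(BJ)/def2-SVP lowers the barrier, counted from the reactant at its lowest located minimum, by 1.8 kcal/mol, both in electronic energy in the gas phase. Set against B3LYP-D3(BJ)/def2-SVP, ωB97M-V/def2-TZVP//B3LYP-D3(BJ)/def2-SVP moves the barrier, counted from the reactant at its lowest located minimum, by 0.4 kcal/mol, which counts as about the same, both in electronic energy in the gas phase. Set against B3LYP-D3(BJ)/def2-SVP, ωB97X-D/def2-SVP//B3LYP-D3(BJ)/def2-SVP moves the barrier, counted from the reactant at its lowest located minimum, by 0.7 kcal/mol, which counts as about the same, both in electronic energy in the gas phase.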